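I start with the ring in which the bonds change. The step is `CCC[C@@H:1]([CH:2]=[CH2:6])[S:7][C:3]#[N:8]>>CCC/[CH:1]=[CH:2]\[CH2:6][N:8]=[C:3]=[S:7]`. At the saddle point the reacting atoms form a ring of six atoms: S7, C1, C2, C6, N8 and C3.

Now I read the drawing. On the left, S7 is bonded to C1. C1 carries the propyl chain and the vinyl group made of C2 and C6. S7 also holds C3, and C3 is tied to N8 by a triple bond. On the right, N8 is bonded to C6, and S7 ends the molecule on C3. So I commit to the bookkeeping. N8-C6 forms. S7-C1 breaks. C2-C6 drops to a single bond. C1-C2 rises to a double bond. C3-S7 rises to a double bond. N8-C3 is drawn triple on the left and double on the right.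

As drawn, from left to right, this step is a [3,3]-sigmatropic rearrangement of an allylic cyanate or thiocyanate to an isocyanate or isothiocyanate.

Three questions are open. How high is the saddle point above the reactant? How far does that number differ from level to level? What does each level say about the reaction energy?

I fix the structures next. The saddle point and the minima on both sides come from B3LYP-D3(BJ)/def2-SVP, and every other level is a single point on those structures. Unless something else is named, barriers are counted from the reactant at its lowest located minimum and given in electronic energy, in the gas phase, at B3LYP-D3(BJ)/def2-SVP.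

I begin with a barrier that comes to 17.8 kcal/mol above the reactant at its lowest located minimum, in electronic energy at B3LYP-D3(BJ)/def2-SVP in the gas phase. The whole step comes with a reaction energy of -12.1 kcal/mol between the reactant and the product, each at its lowest located minimum, in electronic energy at B3LYP-D3(BJ)/def2-SVP in the gas phase.

Now I hold the functional and take another basis set: B3LYP-D3(BJ)/6-31G(d). This single point carries a barrier that comes to 16.4 kcal/mol above the reactant at its lowest located minimum, in electronic energy at B3LYP-D3(BJ)/6-31G(d)//B3LYP-D3(BJ)/def2-SVP in the gas phase. For the whole step I note a reaction energy of -10.2 kcal/mol between the reactant and the product, each at its lowest located minimum, in electronic energy at B3LYP-D3(BJ)/6-31G(d)//B3LYP-D3(BJ)/def2-SVP in the gas phase. With B3LYP-D3(BJ)/def2-SVP as the reference, B3LYP-D3(BJ)/6-31G(d)//B3LYP-D3(BJ)/def2-SVP gives a barrier, counted from the reactant at its lowest located minimum, that is 1.4 kcal/mol lower, in electronic energy in the gas phase.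

Next comes a new functional on the basis set I just used: M06-2X/6-31G(d). Here I write down a barrier that comes to 24.2 kcal/mol above the reactant at its lowest located minimum, in electronic energy at M06-2X/6-31G(d)//B3LYP-D3(BJ)/def2-SVP in the gas phase. The step as a whole has a reaction energy of -7.6 kcal/mol between the reactant and the product, each at its lowest located minimum, in electronic energy at M06-2X/6-31G(d)//B3LYP-D3(BJ)/def2-SVP in the gas phase. With B3LYP-D3(BJ)/def2-SVP as the reference, M06-2X/6-31G(d)//B3LYP-D3(BJ)/def2-SVP gives a barrier, counted from the reactant at its lowest located minimum, that is 6.4 kcal/mol higher, in electronic energy in the gas phase.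

I keep that functional and take the other basis set: M06-2X/6-311+G(d,p). This single point carries a barrier that comes to 25.0 kcal/mol above the reactant at its lowest located minimum, in electronic energy at M06-2X/6-311+G(d,p)//B3LYP-D3(BJ)/def2-SVP in the gas phase. Beside it I note a reaction energy of -5.5 kcal/mol between the reactant and the product, each at its lowest located minimum, in electronic energy at M06-2X/6-311+G(d,p)//B3LYP-D3(BJ)/def2-SVP in the gas phase. With B3LYP-D3(BJ)/def2-SVP as the reference, M06-2X/6-311+G(d,p)//B3LYP-D3(BJ)/def2-SVP gives a barrier, counted from the reactant at its lowest located minimum, that is 7.2 kcal/mol higher, in electronic energy in the gas phase.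

Now I return to the basis set of the geometry with another functional: PBE0-D3(BJ)/def2-SVP. Here I write down a barrier that comes to 21.1 kcal/mol above the reactant at its lowest located minimum, in electronic energy at PBE0-D3(BJ)/def2-SVP//B3LYP-D3(BJ)/def2-SVP in the gas phase. The whole step comes with a reaction energy of -13.2 kcal/mol between the reactant and the product, each at its lowest located minimum, in electronic energy at PBE0-D3(BJ)/def2-SVP//B3LYP-D3(BJ)/def2-SVP in the gas phase. With B3LYP-D3(BJ)/def2-SVP as the reference, PBE0-D3(BJ)/def2-SVP//B3LYP-D3(BJ)/def2-SVP gives a barrier, counted from the reactant at its lowest located minimum, that is 3.3 kcal/mol higher, in electronic energy in the gas phase.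

One level remains, with its own functional and its own basis set: ωB97M-V/def2-TZVP. This single point carries a barrier that comes to 26.4 kcal/mol above the reactant at its lowest located minimum, in electronic energy at ωB97M-V/def2-TZVP//B3LYP-D3(BJ)/def2-SVP in the gas phase. For the step as a whole I note a reaction energy of -3.7 kcal/mol between the reactant and the product, each at its lowest located minimum, in electronic energy at ωB97M-V/def2-TZVP//B3LYP-D3(BJ)/def2-SVP in the gas phase. With B3LYP-D3(BJ)/def2-SVP as the reference, ωB97M-V/def2-TZVP//B3LYP-D3(BJ)/def2-SVP gives a barrier, counted from the reactant at its lowest located minimum, that is 8.6 kcal/mol higher, in electronic energy in the gas phase.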